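In the step `O[CH2:4]O.OC[CH:5]=[O:9]>>OC[CH:5]([OH:9])[CH:4](O)O`, the bonds to be made are C4-C5 and H4-O9, and the bond to be broken is C4-H4. The steps of its class are taken from two public data sets and computed anew: those in which the same pattern of bonds between the same elements forms, breaks and changes in order. The molecule on the left of the dot is methanediol: a single carbon, C4, bearing two hydroxyl groups and two hydrogens, one of which is H4. The molecule on the right is glycolaldehyde, a chain of two carbons. C5 is its aldehyde carbon, doubly bonded to O9 and bearing one hydrogen; the other carbon of the chain is a methylene carbon with a hydroxyl group. All three species are drawn neutral, and no further molecule appears in the equation: one molecule of each reactant gives one molecule of product. H4 passes from C4 to O9, the carbonyl oxygen, and C4 attaches to C5, the carbonyl carbon. The C4-H4 bond breaks, the C4-C5 bond forms, the H4-O9 bond forms, and in the same step C5-O9 drops to a single bond. At the saddle point, the reacting atoms C4, H4, O9 and C5 form a ring of four atoms. Both hydroxyl groups on C4 and the hydroxyl group on the methylene carbon stand outside the list of bonds that change. The product is a chain of three carbons with C5 in the middle. New in it are the C4-C5 bond and a hydroxyl group made of O9 and the former H4. C5 now bears that hydroxyl group, one hydrogen, C4 and the methylene carbon, while C4 bears its two original hydroxyl groups, one hydrogen and C5. Both barriers are electronic energies in the gas phase, counted from the separated molecules, on geometries from B3LYP-D3(BJ)/def2-SVP. -4.9 kcal/mol: by so much this step's barrier moves from B3LYP/def2-SVP, 74.8 kcal/mol, to B3LYP-D3(BJ)/def2-SVP, 69.9 kcal/mol. That move has a median of -4.8 kcal/mol in its class (89 steps computed alike) and runs from -6.6 kcal/mol to -3.8 kcal/mol in eight of ten: this step lies inside that span. Add the class's median to a barrier at B3LYP/def2-SVP: in eight of ten or more of these steps the sum lay within 1.8 kcal/mol of the barrier at B3LYP-D3(BJ)/def2-SVP; on a next step of the class allow for as much. For this step the sum is 70.0 kcal/mol and the barrier at B3LYP-D3(BJ)/def2-SVP 69.9 kcal/mol: 0.1 kcal/mol apart, within the allowance; taken as it is, the barrier at B3LYP/def2-SVP misses that at B3LYP-D3(BJ)/def2-SVP by 4.9 kcal/mol; this step is one of the 89 steps counted.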